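`CCC[CH2:1][C:2](=O)[CH:8]=[N+:5]=[N-:3]>>CCC[CH2:1][CH:8]=[C:2]=O.[N:5]#[N:3]`

`O=[C:2]([CH:8]=[N+:5]=[N-:3])[CH2:1]C1OCCO1>>[N:3]#[N:5].O=[C:2]=[CH:8][CH2:1]C1OCCO1`

The two reactions drawn here belong to one class: read from left to right, each is a Wolff rearrangement.

The single change between the two structures is the group on C1: a propyl group in the propyl member, a 1,3-dioxolan-2-yl group in the 1,3-dioxolan-2-yl member. The latter group is a cyclic acetal, a saturated ring of five atoms, three carbons and two oxygens, attached through the carbon that stands between the two oxygens. Each reactant is a diazo ketone. C2 is the carbonyl carbon, bonded to the methylene carbon C1 and to C8. C8 carries one hydrogen and the diazo unit, in which N5 is bonded to C8 and N3 stands at the end. In both reactions, C1-C2 breaks, C8-N5 breaks and C1-C8 forms, while C2-C8 rises to a double bond and N5-N3 to a triple bond. The varied group sits directly on C1, an atom that loses its bond to C2 and gains one to C8. No bond inside that group changes. The products of each reaction are dinitrogen, made up of N5 and N3, and a ketene in which C2 is double-bonded to oxygen and to C8, and C8 bears C1 with its group.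

Which barrier is the lower is said only for gaps over 1.0 kcal/mol; both members' barriers are counted from the reactant at its lowest located minimum; the geometries come from B3LYP-D3(BJ)/def2-SVP for both levels; all barriers here are electronic energies in the gas phase.

The propyl member's barrier stands at 37.6 kcal/mol and the 1,3-dioxolan-2-yl member's at 36.8 kcal/mol at M06-2X/def2-TZVP: 0.8 kcal/mol apart, and so too close to call.

For the propyl member the barrier at ωB97M-V/def2-TZVP is 33.6 kcal/mol, for the 1,3-dioxolan-2-yl member it is 32.4 kcal/mol: the two lie 1.2 kcal/mol apart, and the 1,3-dioxolan-2-yl member has the lower barrier.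

The propyl member's barrier moves by -4.0 kcal/mol from M06-2X/def2-TZVP to ωB97M-V/def2-TZVP, the 1,3-dioxolan-2-yl member's by -4.4 kcal/mol; the 1,3-dioxolan-2-yl member's barrier less the propyl member's makes a gap of -0.8 kcal/mol before the change and of -1.2 kcal/mol after, a move of 0.4 kcal/mol.

Over 135 counted pairs, made of 108 reactions of this class, the sizes of the moves have these medians: 4.1 kcal/mol for a barrier, 0.3 kcal/mol for a gap; for eight of ten gaps the move is 0.5 kcal/mol or less; 82 of the pairs have a gap that is called at M06-2X/def2-TZVP: at ωB97M-V/def2-TZVP the order is kept in 81 of these, turned round in none and too close to call in 1; the count takes in this pair too.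

Turning to a further pair of the class, the estimate of the gap at ωB97M-V/def2-TZVP is the gap at M06-2X/def2-TZVP, to within 0.5 kcal/mol in eight cases of ten; a single barrier is another matter: its median move, 4.1 kcal/mol, is at least twice the gap's, 0.3 kcal/mol; none of these numbers says how accurate either level is.

This pair's own move of the gap, 0.4 kcal/mol, lies within the 0.5 kcal/mol that covers eight cases of ten; at M06-2X/def2-TZVP the two are too close to call; at ωB97M-V/def2-TZVP the 1,3-dioxolan-2-yl member has the lower barrier.

How often such an estimate holds was counted on some computed cases of the class; for further cases it may hold less often.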